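`NN(O)[CH:8]([C-:4]=[NH2+:5])[CH2:3]O`

Student: When a paper quotes a barrier for a step like this one, how far does that number move if the level of theory is changed?

Tutor: Let us start with the ring of atoms in which the bonds change. At the saddle point the reacting atoms C3, C4 and C8 form a ring of three atoms. To see what that ring does, read the reactant `NN(O)[CH:8]([C-:4]=[NH2+:5])[CH2:3]O`. C8 carries a hydrogen, the nitrogen substituent, the hydroxymethyl carbon C3 and the carbon C4. C4 is drawn with a negative formal charge and a double bond to N5, which is drawn with the positive charge. In the product `NN(O)/[CH:8]=[C:4](\[NH2:5])[CH2:3]O` the hydroxymethyl group stands on C4, and both formal charges are gone. So the group moves from one carbon to its neighbour: C3-C8 breaks and C3-C4 forms. In the drawn structures C4-C8 rises to a double bond, while C4-N5 drops to a single bond, which leaves N5 as a plain amino group.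

That is the step. Now the questions. How high is the barrier for this shift of the carbon group? What does each of the other levels give for it? And what does the dispersion term do here?

A convention comes before any energy: the level is B3LYP-D3(BJ)/def2-SVP in the gas phase and the energies are given in electronic energy, unless something else is named; a barrier is counted from the minimum at the reactant end of the path. The saddle point and the minima on both sides of it were optimised at that level only, and every other level is a single point on those structures.

For the shift of C3 the calculation gives a barrier of 33.7 kcal/mol in electronic energy above the minimum at the reactant end of the path at B3LYP-D3(BJ)/def2-SVP in the gas phase. Leaving the dispersion term away, one finds a barrier of 33.9 kcal/mol in electronic energy above the minimum at the reactant end of the path at B3LYP/def2-SVP//B3LYP-D3(BJ)/def2-SVP in the gas phase. The next level in the series yields a barrier of 36.9 kcal/mol in electronic energy above the minimum at the reactant end of the path at M06-2X/def2-TZVP//B3LYP-D3(BJ)/def2-SVP in the gas phase. The last level of the series comes out with a barrier of 38.0 kcal/mol in electronic energy above the minimum at the reactant end of the path at ωB97M-V/def2-TZVP//B3LYP-D3(BJ)/def2-SVP in the gas phase.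

The reaction energies take the same order of levels. The geometry's own level has a -32.0 kcal/mol reaction energy in electronic energy between the minima at the two ends of the path at B3LYP-D3(BJ)/def2-SVP in the gas phase. Next comes a -33.2 kcal/mol reaction energy in electronic energy between the minima at the two ends of the path at B3LYP/def2-SVP//B3LYP-D3(BJ)/def2-SVP in the gas phase. Then there is a -31.6 kcal/mol reaction energy in electronic energy between the minima at the two ends of the path at M06-2X/def2-TZVP//B3LYP-D3(BJ)/def2-SVP in the gas phase. The series closes with a -29.9 kcal/mol reaction energy in electronic energy between the minima at the two ends of the path at ωB97M-V/def2-TZVP//B3LYP-D3(BJ)/def2-SVP in the gas phase.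

Now to your question proper, the shifts against the geometry's own level. As for dispersion, at B3LYP-D3(BJ)/def2-SVP, in electronic energy, the D3(BJ) dispersion term moves the barrier, counted from the minimum at the reactant end of the path, by 0.2 kcal/mol, which counts as about the same. For the next level, in electronic energy in the gas phase, the change from B3LYP-D3(BJ)/def2-SVP to M06-2X/def2-TZVP//B3LYP-D3(BJ)/def2-SVP raises the barrier, counted from the minimum at the reactant end of the path, by 3.2 kcal/mol. And for the last one, in electronic energy in the gas phase, the change from B3LYP-D3(BJ)/def2-SVP to ωB97M-V/def2-TZVP//B3LYP-D3(BJ)/def2-SVP raises the barrier, counted from the minimum at the reactant end of the path, by 4.3 kcal/mol.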